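The bonds to be broken in `O=[C:8]1[CH2:3][C@:6](c2ccccc2)(c2ccc(F)cc2)[O:1]1>>O=[C:8]=[CH2:3].Fc1ccc([C:6](c2ccccc2)=[O:1])cc1` are C3-C6 and O1-C8, and the bonds to be raised to double bonds are C3-C8 and C6-O1. As drawn, from left to right, this step is a [2+2] cycloreversion of a beta-lactone to a ketene and a carbonyl compound.

The starting molecule is built on a four-membered ring, and going round that ring one meets O1, C8, C3 and C6. C8 is the carbonyl carbon of the lactone: it carries a carbonyl oxygen outside the ring, and it is joined to the ring oxygen O1 and to C3. O1-C8 is therefore the single bond of a cyclic ester. C3 is a plain methylene carbon with two hydrogens, standing between C8 and C6. C6 is a quaternary carbon. It bears O1, C3, an unsubstituted phenyl ring and a second phenyl ring with a fluorine para to the point of attachment. With four different groups on it, C6 is a stereocentre, and both aryl groups of the molecule sit on this one carbon. The two bonds that break, C3-C6 and O1-C8, share no atom, so the ring comes apart into two separate molecules. One is ketene, where C3 keeps its two hydrogens, C8 keeps its carbonyl oxygen, and C3-C8 is the new double bond. The other is a diaryl ketone, where C6-O1 is the new double bond, O1 is now a carbonyl oxygen, and C6 is a flat carbonyl carbon bearing the two aryl groups.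

Electronic energies in the gas phase, barriers from the reactant at its lowest located minimum; both levels on geometries from B3LYP-D3(BJ)/def2-SVP. From B3LYP-D3(BJ)/def2-SVP to B3LYP-D3(BJ)/def2-TZVP this step's barrier goes from 41.6 kcal/mol to 39.8 kcal/mol: by -1.8 kcal/mol. Of its class 161 steps are computed alike: for them that move has a median of -2.7 kcal/mol, and eight of ten lie between -3.6 kcal/mol and -2.3 kcal/mol: this step lies over the upper end of that span. In eight of ten or more of these steps the class's median, added to the barrier at B3LYP-D3(BJ)/def2-SVP, gave the barrier at B3LYP-D3(BJ)/def2-TZVP to within 0.9 kcal/mol: on a next step of the class computed alike allow for that much. Held against this step: the sum, 38.9 kcal/mol, lies 0.9 kcal/mol from the barrier at B3LYP-D3(BJ)/def2-TZVP, 39.8 kcal/mol: inside the allowance. B3LYP-D3(BJ)/def2-TZVP puts this step's barrier too low: on the same geometries ωB97M-V/def2-TZVP gives 50.6 kcal/mol.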